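`C[C:9]#[C:2]C.Fc1c(F)c(F)c([S:4][OH:8])c(F)c1F>>C/[CH:9]=[C:2](\C)[S@:4](c1c(F)c(F)c(F)c(F)c1F)=[O:8]`

`C[C:9]#[C:2]C.CC(C)C[S:4][OH:8]>>CC(C)C[S@:4](/[C:2](C)=[CH:9]/C)=[O:8]`

As drawn, from left to right, either reaction is a syn addition of a sulfenic acid to an alkyne over five centres, giving the vinyl sulfoxide.

One change only: the group on S4 is pentafluorophenyl in the pentafluorophenyl member and isobutyl in the isobutyl member. Everything else in the two drawings is shared. The alkyne partner is the same molecule in both, a four-carbon chain with the triple bond between C2 and C9 and one methyl group on each of those two atoms. The other partner is a sulfenic acid: S4 is joined to O8, and O8 carries H8. In the pentafluorophenyl member S4 is attached to a benzene ring, and the five remaining ring carbons each carry a fluorine. In the isobutyl member S4 is attached to a methylene carbon, and the next carbon along carries two methyl groups.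

Reacting atoms, same for both members: C9-H8 forms, C2-S4 forms, O8-H8 breaks. C9-C2 is drawn triple in the alkyne and double in the product. The sulfur-oxygen bond is drawn single in the acid and double in the product. The changed group sits directly on S4, an atom that gains a bond; the carbon linking the group to S4 neither forms nor breaks a bond.

Each product is a vinyl sulfoxide. S4 carries O8, the changed group and C2. C2 keeps its methyl group, C9 keeps its methyl group and now holds the former H8, and the two methyl groups stand on the same side of the double bond.

Electronic energy and the gas phase apply to every barrier here; two barriers that lie 1.0 kcal/mol or less apart count as too close to call; the zero of both barriers is the separated molecules; the geometries come from B3LYP-D3(BJ)/def2-SVP for both levels.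

At B3LYP/def2-SVP the barrier is 20.6 kcal/mol for the pentafluorophenyl member and 17.6 kcal/mol for the isobutyl member; the gap is 3.0 kcal/mol, and the lower barrier is the isobutyl member's.

At B3LYP-D3(BJ)/def2-SVP, the pentafluorophenyl member has a barrier of 12.9 kcal/mol and the isobutyl member one of 11.0 kcal/mol; the gap is 1.9 kcal/mol, and the lower barrier is the isobutyl member's.

From B3LYP/def2-SVP to B3LYP-D3(BJ)/def2-SVP the pentafluorophenyl member's barrier moves by -7.7 kcal/mol and the isobutyl member's by -6.6 kcal/mol; the gap between the two, counted as the isobutyl member's barrier less the pentafluorophenyl member's, changes from -3.0 kcal/mol to -1.9 kcal/mol, by 1.1 kcal/mol.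

Across 274 counted pairs of 197 reactions in this class, the median size of a barrier's move is 6.4 kcal/mol, that of a gap's move 0.5 kcal/mol; 1.0 kcal/mol or less is the move of eight gaps in ten; among the 125 pairs with a called gap at B3LYP/def2-SVP the order is the same at B3LYP-D3(BJ)/def2-SVP for 93, the other way round for 1 and too close to call for 31; this pair is among those counted.

As for a further pair of this class, take the gap at B3LYP/def2-SVP as the estimate of the gap at B3LYP-D3(BJ)/def2-SVP, usually to within 1.0 kcal/mol; a single barrier is another matter: its median move, 6.4 kcal/mol, is at least twice the gap's, 0.5 kcal/mol; none of these numbers says how accurate either level is.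

For this pair the gap's move is 1.1 kcal/mol: beyond the 1.0 kcal/mol that covers eight cases of ten; and the order stands: the lower barrier is the isobutyl member's at B3LYP/def2-SVP and at B3LYP-D3(BJ)/def2-SVP.

How often such an estimate holds was counted on some computed cases of the class; for further cases it may hold less often.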